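How high is the barrier when an amino nitrogen on an aryl ring attacks an alkyne held on cationic gold? The step is this one: `[Au+:2]<-1(<-[C:4](#[C:1]1c1c([NH2:3])ccc(S(=O)(Nc2cccs2)=O)c1)C)<-[C:5]1N(c2c(cccc2C(C)C)C(C)C)C=CN1c1c(cccc1C(C)C)C(C)C>>[Au:2](<-[C:5]1N(C=CN1c1c(cccc1C(C)C)C(C)C)c1c(C(C)C)cccc1C(C)C)[C:1]1c2cc(ccc2[NH2+:3][C:4]=1C)S(Nc1cccs1)(=O)=O`. In the starting complex Au2 bears a bis(diisopropylphenyl) imidazolylidene carbene. The other ligand on Au2 is the alkyne C1-C4, held side-on, with a methyl group on C4 and an aryl ring on C1. That ring bears the amino group N3 ortho to the alkyne, and para to N3 it bears a sulfonamide whose nitrogen carries a thienyl ring. What happens here is the closure of a five-membered ring by a neighbouring heteroatom on a gold-bound alkyne. As the drawing has it, C4-N3 forms while Au2-C4 breaks. In the end structure the new ring runs through C1, C4, N3 and the aryl ring, the methyl group stays on C4, and Au2 is bonded to C1 and to the carbene carbon C5. The energies and structures stem from a neural network potential, OrbMol v2. The whole bears one positive charge overall, and no counterion was included.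

The forecaster had the structures, the type of step, the method and a remark on the start, and no number. The forecaster pictured Au2 holding the alkyne slipped toward C1, the carbon carrying the aryl ring, while the strongly donating carbene kept the cation soft enough to slide onto one carbon. As the ring formed, the metal was taken to settle fully on C1, leaving C4 electrophilic and open to attack by N3. The forecaster judged that nitrogen a weak nucleophile, its lone pair shared with the arene and drained further by the sulfonamide para to it. It reasoned that the closure was also geometrically awkward, with N3 swinging toward C4 as the alkyne bent and the amine twisting out of conjugation, and from these together it expected a moderate barrier, a little above that of a plain aniline. The product offered a strong sigma bond from gold to a vinyl carbon and a new carbon–nitrogen bond, but these were set against a charged, nonaromatic ammonium ring that still held its proton and had nothing around it to stabilise it, and the aromatic indole was yet to form, so the forecaster judged the cation only modestly downhill. The saddle point was pictured as fairly central, perhaps slightly late given the weak nucleophile, with gold already largely slid onto C1.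

OrbMol v2 imitates ωB97M-V/def2-TZVPD; a small network taught at that level on similar steps corrected the electronic energies. The electronic energies hold no zero-point energy. Gas-phase electronic energy is meant, counted from the starting minimum, unless noted. The computation returns a barrier of 15.6 kcal/mol in electronic energy. A single starting conformer underlies the barrier. The guess for the barrier in electronic energy, 16.0 kcal/mol, lay 0.4 kcal/mol too high. Alongside it stands a free energy barrier of 16.6 kcal/mol at 298 K and one atmosphere (Grimme's treatment of low modes). The correction enters the electronic energy only, and the thermal terms are the potential's own. Counted from the start, the final form is 2.7 kcal/mol lower in electronic energy, and on end minus start in electronic energy the forecaster gave -5.0 kcal/mol, which is 2.3 kcal/mol too low. In free energy at 298 K the end lies at 2.2 kcal/mol against the start. The step also carries a return barrier of 18.3 kcal/mol in electronic energy.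

The distances follow the attack of N3 on the alkyne. C4-N3 runs from 2.26 Å at the saddle to 1.52 Å in the product form, and the guess for C4-N3 in the transition state, 1.98 Å, lay 0.28 Å too short. Au2-C4 is 2.23 Å in the reactant form, 2.75 Å at the transition state and 3.07 Å in the product form, and for Au2-C4 at the transition state the guess was 2.80 Å, 0.05 Å too long. The metal ends on C1 alone. Au2-C1 moves from 2.22 Å through 2.08 Å at the saddle to 2.04 Å, and the angle Au2-C1-C4 runs from 75° through 108° in the transition structure to 130°. In the reactant form C1-C4 is 1.23 Å, at the saddle point 1.26 Å, in the product form 1.33 Å.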